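On seeing `N[C:6](N)=[N:8]/[C:3](N)=[CH:5]/N` beside `N[C:6]1(N)[N:8]=[C:3](N)[CH:5]1N`, the forecaster thought of a four-electron ring closure of an open conjugated chain. The drawn structures show the chain of four atoms C6, N8, C3 and C5, with an amino group on C3, another on C5 and two on C6. In the product C6 and C5 are joined, so a ring of four atoms closes. C6-C5 forms, C6-N8 drops to a single bond, C3-N8 rises to a double bond, and C3-C5 drops to a single bond.

The forecaster reasoned that the two termini would have to twist in the same sense as they approach. It reasoned that the unit around C6, flanked by two amino groups and N8, should be stabilised by delocalisation in the open form, and that this stabilisation would be given up once C6 becomes tetrahedral. The forecaster argued that the amino group on C5 would likewise give up its conjugation with the neighbouring double bond. The amino group on C3 was expected to stay conjugated with N8. The forecaster concluded that the closure should cost energy overall. It also thought that C6 might act as the electrophilic end and C5 as the nucleophilic end, and that such polarisation could ease the climb somewhat. From the expected energy cost the forecaster inferred that the transition state should lie toward the product side, with the two termini expected to be pyramidalised and already close to each other. The barrier was guessed by combining the usual cost of such a closure with the expected penalty at C6 and the expected polar assistance.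

The geometry comes next. At the saddle point the reacting atoms form a ring of four atoms, and the calculation gives C6-C5 at 2.16 Å at the transition state, to be set beside C6-C5 at 1.60 Å at the product end of the path. The motion across the saddle point carries a single imaginary frequency of 373i cm-1. For the electronic structure, charges are IAO charges and bond orders are Wiberg bond orders in the IAO basis, at B3LYP-D3(BJ)/def2-SVP. The calculation finds a bond order of 0.42 for C6-C5 at the transition state, a bond order of 1.18 for C3-C5 and a bond order of 1.45 for C3-N8. The fourth bond of the ring shows a bond order of 1.17 for C6-N8. On the new bond, C6-C5 has made 45% of its change in bond order. As for the course of the events, along the path the bonds change in one stage. The question of polarisation is addressed by the charges on the two termini. The calculation puts 0.37 e on C6 at the reactant end of the path and -0.24 e on C5. At the saddle point it puts 0.33 e on C6 at the transition state and -0.22 e on C5.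

The energies remain, and what follows is electronic energy at M06-2X/def2-TZVP on geometries from B3LYP-D3(BJ)/def2-SVP in the gas phase wherever nothing else is named, with each barrier counted from the minimum at the reactant end of the path. The calculation gives a barrier of 39.4 kcal/mol in electronic energy above the minimum at the reactant end of the path at M06-2X/def2-TZVP//B3LYP-D3(BJ)/def2-SVP in the gas phase. For the step as a whole it gives a reaction energy of 14.7 kcal/mol in electronic energy between the minima at the two ends of the path at M06-2X/def2-TZVP//B3LYP-D3(BJ)/def2-SVP in the gas phase.

The guesses can now be taken one by one. On the distance between the termini, the blind forecast of 2.05 Å for C6-C5 at the transition state came out 0.11 Å too short, which counts as a hit. On the place of the saddle point along the path, the blind forecast that the transition state would be late does not hold: the saddle point is central. On the height of the climb, the blind forecast of 36.0 kcal/mol for the barrier in electronic energy above the minimum at the reactant end of the path at M06-2X/def2-TZVP//B3LYP-D3(BJ)/def2-SVP in the gas phase came out 3.4 kcal/mol too low.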